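Consider the reaction `C=C(C)[CH2:1][NH2:3].O=[C:5]=[NH:9]>>[H]/[N:3]=[CH:1]/C(=C)C.O=[CH:5][NH2:9]`, in which an allylic amine and isocyanic acid give an imine and formamide. The energies are electronic energies at B3LYP-D3/TZVP in the gas phase, each side as the set optimised it, each molecule on its own: the energies and the saddle point come from the RGD1 data set, which assigned the saddle point to this reaction with a trained classifier and reports no path followed from it at a DFT level. Ours are the bond orders (Wiberg, IAO basis) and the IAO charges, at B3LYP-D3(BJ)/def2-SVP on the set's geometries. In this convention, how high is the barrier, and which of the two new bonds, C5-H1 or N9-H3, is further along at the transition state?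

The solution begins with the drawn structures. In the reactant amine, C1 carries H1 and N3 carries H3; in the products both hydrogens sit on the other molecule, the former H1 on C5 and the former H3 on N9. The bonds C1-H1 and N3-H3 break, and C5-H1 and N9-H3 form. Between the two hydrogens, C1-N3 rises to a double bond and N9-C5 drops to a single bond. The atoms C1, H1, C5, N9, H3 and N3 close a ring of six atoms at the transition state.

How far has each hydrogen changed partners at the saddle point? For the hydrogen on carbon, the optimised structure shows C1-H1 measuring 1.67 Å at the transition state and C5-H1 measuring 1.22 Å. For the hydrogen on nitrogen, it shows N3-H3 measuring 1.07 Å and N9-H3 measuring 1.70 Å. The same question in bond orders: the bond order of C5-H1 at the transition state, 0.65, is larger than that of N9-H3, 0.19. As shares of the change, C5-H1 has made 73% of its change in bond order at the transition state, and N9-H3 has made 21% of its change in bond order. For the two breaking bonds, at the transition state, C1-H1 is further along than N3-H3.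

Where does the saddle point stand between the two sides? By the computed bond orders, the four forming and breaking bonds have made 48% of their change in bond order on average at the transition state, and this is a central transition state.

How high is the climb? The calculation finds a 37.2 kcal/mol barrier above the separate reactants. What do the two sides differ by? The computed result is a reaction energy of 2.2 kcal/mol. The back reaction has a reverse barrier above the separate products that comes to 35.0 kcal/mol.

The answer: a barrier of 37.2 kcal/mol above the separate reactants at B3LYP-D3/TZVP; C5-H1 further along than N9-H3 at the transition state. A second calculation, at the more reliable ωB97M-V/def2-TZVP//B3LYP-D3(BJ)/def2-SVP and with each molecule at its lowest located minimum, gives this step a forward barrier of 44.2 kcal/mol.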